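In `COC(=O)[C:6]1=[CH:9][C@H:5]2[C@@H](Br)[C@@H](C)[C@@H:2]1[O:1][C:7]2=O>>COC(=O)[C:6]1=[CH:2][C@H](C)[C@H](Br)[CH:5]=[CH:9]1.O=[C:7]=[O:1]` the ester group, a methyl ester, sits on C6, C6 stands at one end of the ring double bond to C9, and C9 carries one hydrogen. C5 and C2 are the bridgehead carbons of the reactant, and each carries one hydrogen. C5 is joined to C9, to C7 and to a carbon that bears bromine. C2 is joined to C6, to O1 and to a carbon that bears a methyl group. The bromine and the methyl group sit on neighbouring ring carbons, bromine next to C5 and methyl next to C2, and those two carbons are bonded to each other. C7 is a carbonyl carbon: it holds a double bond to an unlabelled oxygen and single bonds to O1 and C5. O1 is the ring oxygen between C7 and C2.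

As drawn, from left to right, this step is a retro-Diels-Alder loss of carbon dioxide from the bicyclic adduct of a 2-pyrone and an alkene.

The reactant `COC(=O)[C:6]1=[CH:9][C@@H:5]2[C:7](=O)[O:1][C@H:2]1[C@H](C)[C@@H]2Br` has a six-membered ring of carbon atoms, spanned by a lactone bridge of one oxygen and one carbonyl carbon. The products are the ring compound `COC(=O)[C:6]1=[CH:2][C@H](C)[C@H](Br)[CH:5]=[CH:9]1` and `O=[C:7]=[O:1]`. Two bonds break as drawn, C5-C7 and C2-O1, and these are the two links that tie the bridge to the carbon ring. O1-C7 rises to a double bond, and the bridge atoms leave as carbon dioxide, whose other oxygen is the carbonyl oxygen of the reactant. In the carbon ring, C5-C9 rises to a double bond, C6-C2 rises to a double bond and C9-C6 drops to a single bond. The ring of the product holds two double bonds joined through C9-C6. The ester group stays on C6, which now ends the double bond to C2, and C9 and C2 each keep their one hydrogen. C5 keeps its hydrogen too. The bromine-bearing carbon and the methyl-bearing carbon remain the two saturated ring carbons, still bonded to each other, with bromine next to C5 and methyl next to C2.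

A bond's progress is the share made of its change in Wiberg bond order from end to end of the path; the energies, electronic, in the gas phase, at B3LYP-D3(BJ)/def2-SVP, count from the minimum at the reactant end of the path. The barrier comes to 31.9 kcal/mol, the reaction energy to -11.5 kcal/mol. At the saddle point C5-C7 measures 1.83 Å (bond order 0.54) and C2-O1 measures 2.15 Å (bond order 0.28). The 246 steps of its class, computed alike, have a median of 54% for how far the two breaking bonds have come at the saddle point, and eight of ten lie between 53% and 55%; here it is 55% on the mean: this step lies at the upper edge of that span, within a point of its end. Cut in two at their median reaction energy, -9.5 kcal/mol, these steps stand so: the more downhill half has its saddle points at a median of 54%, the other half at 54%: within a point of each other: in this class the two halves do not part; this step is of the more downhill half. Three classes, computed alike and ordered by their median reaction energies, each with that median and, behind it, the median of how far the bonds have come at its saddle points: an epoxidation of an alkene by a peracid (the Prilezhaev reaction), 179 steps: -53.6 kcal/mol, 27%; this step's class, 246 steps: -9.5 kcal/mol, 54%; a Chugaev elimination, 110 steps: +5.0 kcal/mol, 46%. Over the steps of this step's class the bond in C5-C7's place is the further along at the saddle point in 0 of every 100, the one in C2-O1's place in 100; in 0 the two are level or no call can be made; in this step C2-O1 is the further along. On a next step of this step's class allow for one point to either side of the class's median: eight of ten or more of its steps lie within that.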